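`C[CH2:1][CH:5]=O`

A: Four atoms make up the ring in which everything happens: C1, H1, H5 and C5. In the aldehyde `C[CH2:1][CH:5]=O`, H1 is bonded to C1, the carbon next to the carbonyl group, and H5 is bonded to the carbonyl carbon C5.

B: And the products?

A: They are `C[CH:1]=[C:5]=O` and `[H][H]`. Reading the drawings, C1-H1 breaks, C5-H5 breaks, and H1-H5 forms. C1-C5, drawn single in the aldehyde, rises to a double bond.

B: Then the two hydrogens leave neighbouring carbons and end up bonded to each other. What is open for me: where on the path does the transition state lie, how high is it, and what do the three bonds to hydrogen look like on the way?

A: Two conventions, then we walk. For the energies, barriers are counted from the minimum at the reactant end of the path; unless something else is named they are given in electronic energy, in the gas phase, at B3LYP-D3(BJ)/def2-SVP. For the bonding, bond orders are Wiberg bond orders in the IAO basis.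

B: Start near the reactant end. How long are the two carbon-hydrogen bonds there, and how wide is the gap between the hydrogens?

A: In the calculation, 8% into the stretch of the path in which the bonds change, the electronic energy at B3LYP-D3(BJ)/def2-SVP in the gas phase stands at 33.2 kcal/mol above the minimum at the reactant end of the path; H1-H5 is 1.76 Å long (bond order 0.00), C1-H1 is 1.26 Å long (0.76), C5-H5 is 1.14 Å long (0.87).

B: Next I want the top of the path. Where is it?

A: By the computed path, the transition state lies at 48% of the stretch of the path in which the bonds change. As a verdict on its character, judged by how far the bond changes have come, the transition state is central.

B: How high?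

A: The saddle point corresponds to a 78.8 kcal/mol barrier in electronic energy above the minimum at the reactant end of the path at B3LYP-D3(BJ)/def2-SVP in the gas phase. A single-point energy on the same geometry yields an 81.6 kcal/mol barrier in electronic energy above the minimum at the reactant end of the path at ωB97M-V/def2-TZVP//B3LYP-D3(BJ)/def2-SVP in the gas phase.

B: Do the bonds of the ring stand at the same degree of change at that point?

A: Compare the two carbon-hydrogen bonds: C1-H1 is further along than C5-H5 at the transition state. For the new bond, at the transition state, H1-H5 is less advanced than C1-H1.

B: Can you place each bond on the path by itself?

A: Each has its own mark. C1-H1 reaches half of its change at 34% of the stretch of the path in which the bonds change. C5-H5 reaches half of its change at 52% of that stretch. H1-H5 reaches half of its change at 59% of that stretch.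

B: Is there any intermediate halt between these marks?

A: On that, the path has a single stage.

B: Then look past the top, toward the product end. What remains of the bonds from H1 and H5 to the carbon atoms, and what does the hydrogen pair look like?

A: On the product side, 76% into the stretch of the path in which the bonds change, the electronic energy at B3LYP-D3(BJ)/def2-SVP in the gas phase stands at 64.7 kcal/mol above the minimum at the reactant end of the path; H1-H5 is 0.79 Å long (bond order 0.74), C1-H1 is 2.03 Å long (0.04), C5-H5 is 1.67 Å long (0.15).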